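How much does the barrier of this step depend on the kind of calculation, and what do I allow for on a next step of its kind?

Start with the groups in the drawing, `[H]/[N:8]=[C:1](\O)[N:4](C)[C:6](C)(C)C>>C/[N:4]=[C:1](\O)[NH:8][C:6](C)(C)C`: on the left, N4 carries a methyl group and a tert-butyl group, joined through its central carbon C6, N8 carries one hydrogen, and C1 between them carries a hydroxyl group. What changes in this step is this: a carbon-nitrogen bond forms, a carbon-nitrogen bond breaks, a carbon-nitrogen single bond becomes a double bond and a carbon-nitrogen double bond becomes a single bond; the class of this step holds steps that start from one molecule, taken from two public data sets and computed anew, that share one pattern of such changes with it. The class takes in which changing bonds share an atom and leaves out all else in a structure; in size the members go up to 9 non-hydrogen atoms.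

The reactant is an isourea: C1 is double-bonded to N8 and single-bonded to N4. N4 and N8 are both joined to C1, so the two nitrogens stand one atom apart. The group that changes place is the tert-butyl group, and C6 is its point of attachment. The C6-N4 bond breaks and a new C6-N8 bond forms, N4-C1 rises to a double bond and C1-N8 drops to a single bond. At the saddle point the reacting atoms C6, N4, C1 and N8 form a ring of four atoms. The product is a second isourea: N8 now bears the hydrogen and the tert-butyl group, and N4 now bears the methyl group and its double bond to C1.

Electronic energies in the gas phase, barriers from the minimum at the reactant end of the path; both levels on geometries from B3LYP-D3(BJ)/def2-SVP. The barrier of this step: 75.1 kcal/mol at M06-2X/def2-TZVP; 72.5 kcal/mol at ωB97M-V/def2-TZVP; the move, -2.6 kcal/mol. Over 83 steps of the class, computed alike, that change has a median of -1.7 kcal/mol; its middle eight tenths run from -2.7 kcal/mol to -1.2 kcal/mol: this step lies inside that span. For a next step of this class computed alike, add the class's median to its barrier at M06-2X/def2-TZVP and allow 1.0 kcal/mol either way for the barrier at ωB97M-V/def2-TZVP: it held in eight of ten or more of these steps. This step itself: 75.1 kcal/mol at M06-2X/def2-TZVP against 72.5 kcal/mol at ωB97M-V/def2-TZVP, 2.6 kcal/mol apart; with the median added 73.4 kcal/mol, 0.9 kcal/mol apart: within the allowance. This step is itself among the 83 steps counted.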